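How high is the barrier on each of the four paths by which `CO[C:1]([CH:3]=[CH2:7])=[CH2:8]` and `C[C:4](c1ccccc1)=[S:5]` join into a six-membered ring, and what goes with the lowest one?

In every path C4-S5 drops to a single bond, C8-C1 and C3-C7 drop to single bonds, and C1-C3 rises to a double bond. Two new bonds form as well, and there the fork opens. C4 is the thiocarbonyl carbon that bears the methyl and phenyl groups, and S5 is its sulfur. The methoxy group stands on C1, C8 is the methylene end bonded to C1, and C7 is the methylene end bonded to C3. One pairing of new bonds is C8-C4 with C7-S5, drawn in `CO[C:1]([CH:3]=[CH2:7])=[CH2:8].C[C:4](c1ccccc1)=[S:5]>>CO[C:1]1=[CH:3][CH2:7][S:5][C@:4](C)(c2ccccc2)[CH2:8]1`. The other is C7-C4 with C8-S5, drawn in `CO[C:1]([CH:3]=[CH2:7])=[CH2:8].C[C:4](c1ccccc1)=[S:5]>>CO[C:1]1=[CH:3][CH2:7][C@@:4](C)(c2ccccc2)[S:5][CH2:8]1`. S5 ends on C7 in one pairing and on C8, next to C1, in the other.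

Each pairing comes in an endo and an exo form, with phenyl as the reference group, and the reacting atoms form a ring of six atoms at each transition state. The pairing with C7-S5 gives `CO[C:1]1=[CH:3][CH2:7][S:5][C@:4](C)(c2ccccc2)[CH2:8]1` on the endo sulfur opposite inner substituent path and `CO[C:1]1=[CH:3][CH2:7][S:5][C@@:4](C)(c2ccccc2)[CH2:8]1` on the exo sulfur opposite inner substituent path. The pairing with C8-S5 gives `COC1=CC[C@@](C)(c2ccccc2)SC1` on the exo sulfur near inner substituent path and `COC1=CC[C@](C)(c2ccccc2)SC1` on the endo sulfur near inner substituent path. In each pairing the endo and exo products are drawn as mirror images, but the hand shown is arbitrary, since each path gives both enantiomers.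

In what follows, by bond order is meant the Wiberg bond order in the IAO basis, at B3LYP-D3(BJ)/def2-SVP. What is open? How long are the new bonds at each transition state, and how far have they come? How high is each barrier? What sets the transition states apart, and what goes with the barrier?

One saddle point has lengths of 2.22 Å for C8-C4 and 2.51 Å for C7-S5 at the transition state of the endo sulfur opposite inner substituent path, and at it the two forming bonds have made 36% of their change in bond order on average. The other pairing appears at a saddle point with lengths of 2.33 Å for C7-C4 and 2.32 Å for C8-S5 at the transition state of the exo sulfur near inner substituent path, where the two forming bonds have made 40% of their change in bond order on average. Its endo form has lengths of 2.33 Å for C7-C4 and 2.32 Å for C8-S5 at the transition state of the endo sulfur near inner substituent path, and there the two forming bonds have made 39% of their change in bond order on average. The exo form of the pairing with C7-S5 has lengths of 2.24 Å for C8-C4 and 2.50 Å for C7-S5 at the transition state of the exo sulfur opposite inner substituent path, and there the two forming bonds have made 37% of their change in bond order on average.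

How high are these barriers? The level is ωB97M-V/def2-TZVP//B3LYP-D3(BJ)/def2-SVP in the gas phase, the energies are given in electronic energy and a barrier is counted from the separated molecules, unless something else is named. The calculation comes to a barrier of 11.1 kcal/mol in electronic energy above the separated molecules at ωB97M-V/def2-TZVP//B3LYP-D3(BJ)/def2-SVP in the gas phase on the endo sulfur opposite inner substituent path. Beside it stands a barrier of 15.1 kcal/mol in electronic energy above the separated molecules at ωB97M-V/def2-TZVP//B3LYP-D3(BJ)/def2-SVP in the gas phase on the exo sulfur near inner substituent path. Another path has a barrier of 14.3 kcal/mol in electronic energy above the separated molecules at ωB97M-V/def2-TZVP//B3LYP-D3(BJ)/def2-SVP in the gas phase on the endo sulfur near inner substituent path. The remaining path has a barrier of 13.8 kcal/mol in electronic energy above the separated molecules at ωB97M-V/def2-TZVP//B3LYP-D3(BJ)/def2-SVP in the gas phase on the exo sulfur opposite inner substituent path.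

For the pair with C7-S5, from the endo sulfur opposite inner substituent path to the exo sulfur opposite inner substituent path the barrier in electronic energy above the separated molecules at ωB97M-V/def2-TZVP//B3LYP-D3(BJ)/def2-SVP in the gas phase goes up by 2.7 kcal/mol, from 11.1 kcal/mol to 13.8 kcal/mol. In the verdict on this pair, the endo sulfur opposite inner substituent path is favoured over the exo sulfur opposite inner substituent path, of the paths computed. The lowest barrier in electronic energy above the separated molecules at ωB97M-V/def2-TZVP//B3LYP-D3(BJ)/def2-SVP in the gas phase in the series is 11.1 kcal/mol, on the endo sulfur opposite inner substituent path. The pair with C8-S5 has its own comparison: the barrier in electronic energy above the separated molecules at ωB97M-V/def2-TZVP//B3LYP-D3(BJ)/def2-SVP in the gas phase on the exo sulfur near inner substituent path, 15.1 kcal/mol, and that on the endo sulfur near inner substituent path, 14.3 kcal/mol, are about the same. Between the two endo paths, from the endo sulfur near inner substituent path to the endo sulfur opposite inner substituent path the barrier in electronic energy above the separated molecules at ωB97M-V/def2-TZVP//B3LYP-D3(BJ)/def2-SVP in the gas phase goes down by 3.2 kcal/mol, from 14.3 kcal/mol to 11.1 kcal/mol.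

How evenly do the two new bonds form at each transition state? Set side by side, and in rising order of the synchronicity at the transition state: the exo sulfur near inner substituent path, 0.82, and the endo sulfur near inner substituent path, 0.83, about the same; the endo sulfur opposite inner substituent path, 0.94, and the exo sulfur opposite inner substituent path, 0.96, about the same. C8-C4 and C7-S5 are about equally far along at the transition state of the exo sulfur opposite inner substituent path. And where on the path do these structures stand? The transition state is early in all four paths.

Now the products. In rising order of the reaction energy in electronic energy between the separate, relaxed molecules of the two sides at ωB97M-V/def2-TZVP//B3LYP-D3(BJ)/def2-SVP in the gas phase: the endo sulfur opposite inner substituent path, -39.2 kcal/mol, and the exo sulfur opposite inner substituent path, -39.2 kcal/mol, about the same; the endo sulfur near inner substituent path, -33.9 kcal/mol, and the exo sulfur near inner substituent path, -33.9 kcal/mol, about the same. Does the reaction energy go along with the barrier here?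

Among the four paths, in every pair that differs in both, the lower barrier in electronic energy above the separated molecules at ωB97M-V/def2-TZVP//B3LYP-D3(BJ)/def2-SVP in the gas phase goes with the lower reaction energy between the separate, relaxed molecules of the two sides; in one further pair the barrier differs though the reaction energy does not.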